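The path starts at the reactant end, where every bond stands as drawn on the left of this reaction: `C[N:4]=[N+:1]=[N-:2].C/[CH:3]=[CH:8]\C1CCC1>>C[N:4]1[N:1]=[N:2][C@@H:3](C)[C@H:8]1C1CCC1`. As drawn, from left to right, this step is a 1,3-dipolar cycloaddition of an azide to an alkene.

Take the left side atom by atom. The molecule `C[N:4]=[N+:1]=[N-:2]` carries its methyl group on N4, and a chain of three nitrogens runs from N4 through N1 to N2, with the formal positive charge on N1 and the formal negative charge on N2. The other molecule, `C/[CH:3]=[CH:8]\C1CCC1`, has a double bond between C3 and C8. C3 bears a methyl group, and C8 bears a four-membered carbon ring.

Now the right side. Two bonds form: N4-C8 and N2-C3. The chain of nitrogens and the pair of carbons are joined at both ends, so the drawn product holds a five-membered ring. C8-C3 drops to a single bond. N4-N1 drops to a single bond. N4 keeps its methyl group and is bonded to N1 and C8. C3 and C8 each keep their substituent and one hydrogen, and each ends up bonded to four different groups. The formal charges on N1 and N2 are gone from the drawing.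

The drawing gives the bonds and says nothing of energies, so the calculation takes over from here.

Where along the path does the transition state lie? The transition state comes at 43% of the stretch of the path in which the bonds change. The path has a single stage.

Energies come in at this point, and what follows is electronic energy at B3LYP-D3(BJ)/def2-SVP in the gas phase, with each barrier counted from the complex of the two partners, wherever nothing else is named. How high does the transition state stand? The climb comes out as a barrier of 18.1 kcal/mol at B3LYP-D3(BJ)/def2-SVP in the gas phase, in electronic energy, above the complex of the two partners. Beside it stands a barrier of 23.0 kcal/mol at ωB97M-V/def2-TZVP//B3LYP-D3(BJ)/def2-SVP in the gas phase, in electronic energy, above the complex of the two partners.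

Bonds need a measure too: by bond order is meant the Wiberg bond order in the IAO basis, by charge the IAO charge. How far have the two forming bonds come at the transition state? At the transition state the two forming bonds stand, on average, at 34% of their change in bond order; under 40% counts as early and over 60% as late, so it is early; the per cent of the stretch measures something else, the place on the way.

Where do N4-C8 and N2-C3 stand once the transition state is passed? At 49% of the stretch of the path in which the bonds change, the electronic energy at B3LYP-D3(BJ)/def2-SVP in the gas phase is 17.7 kcal/mol above the complex of the two partners, with N4-C8 at 2.15 Å (bond order 0.37), N2-C3 at 2.03 Å (0.46).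

And where do these two bonds stand close to the far end of the stretch? At 97% of that stretch the energy is -12.3 kcal/mol, with N4-C8 at 1.65 Å (bond order 0.86), N2-C3 at 1.53 Å (0.94).

At 97% of that stretch the path is not yet at its end: the energy there lies 12.1 kcal/mol above the minimum at the product end of the path. The calculation gives a -24.4 kcal/mol reaction energy at B3LYP-D3(BJ)/def2-SVP in the gas phase, in electronic energy, between the minima at the two ends of the path.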